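The bonds to make and break in `C/[N:3]=[C:6](C)/[C:5](O)=[CH:8]\O>>C[N:3]1[C:6](C)=[C:5](O)[C@@H:8]1O`: C8-N3 has to be made, while C5-C8, C5-C6 and C6-N3 change order, with no bond lost outright. The steps of its class are taken from two public data sets and computed anew: those in which the same pattern of bonds between the same elements forms, breaks and changes in order.

Now the step itself, for my own later use. The reactant is one open chain, an imine joined to an enediol unit, and it helps to read along it atom by atom. N3 carries a methyl group and is double-bonded to C6. C6 carries a second methyl group and has a single bond to C5. C5 carries a hydroxyl group and is double-bonded to C8. C8 carries the other hydroxyl group and one hydrogen. So the four atoms that matter lie in a row, N3, C6, C5, C8, with the two double bonds on either side of C5-C6. No formal charges are drawn on either side.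

The two ends of that row are what get joined: C8-N3 forms. C6-N3 drops to a single bond. C5-C8 drops to a single bond. C5-C6 rises to a double bond. All of this belongs to the same step. No hydrogen changes place, and each methyl and hydroxyl group stays on the atom that carried it in the reactant. At the saddle point the reacting atoms form a ring of four atoms.

New in the product is a four-membered ring of one nitrogen and three carbons, with one double bond in it. N3 now has three single bonds, and C8 is a stereocentre bearing hydroxyl and hydrogen.

The geometries come from B3LYP-D3(BJ)/def2-SVP; the barriers, electronic energies in the gas phase, count from the minimum at the reactant end of the path. This step's barrier reads 58.8 kcal/mol at M06-2X/def2-TZVP and 56.8 kcal/mol at ωB97M-V/def2-TZVP, a move by -2.0 kcal/mol. Its class, 261 steps computed alike, has a median of -1.6 kcal/mol for that change, with eight of ten from -2.2 kcal/mol to -1.2 kcal/mol: this step lies inside that span. A next step of this class computed alike: its barrier at M06-2X/def2-TZVP plus the class's median, give or take 0.6 kcal/mol, is what to expect at ωB97M-V/def2-TZVP: it held in eight of ten or more of these steps. This step's own sum, 57.2 kcal/mol, misses its barrier at ωB97M-V/def2-TZVP by 0.4 kcal/mol: within the allowance; with nothing added the two barriers lie 2.0 kcal/mol apart; this step is one of the 261 steps counted.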